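`Brc1ccc([C@H:9]2[CH2:4][CH:8]=[N:1]2)cc1`

My bonds are C4-C9, C4-C8, N1-C9 and C8-N1, and they all stand in this step: `Brc1ccc([C@H:9]2[CH2:4][CH:8]=[N:1]2)cc1>>Brc1ccc(/[CH:9]=[N:1]/[CH:8]=[CH2:4])cc1`.

I read the left side. The reactant has a four-membered ring with a bromophenyl group on it. I walk round that ring by label. C9 is joined to C4, C4 to C8, C8 to N1 by a double bond, and N1 back to C9. The bromophenyl group stands on C9, and C4 is the methylene carbon of the ring.

Now the right side. The four-membered ring is gone and an open chain stands in its place. C9 is joined to N1 by a double bond, N1 to C8 by a single bond, and C8 to C4 by a double bond. The bromophenyl group is still on C9.

I can write down the changes now. C4-C9 breaks. C4-C8 rises to a double bond. N1-C9 rises to a double bond. C8-N1 drops to a single bond. Every pair on that list except C4 and C9 stays joined.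

The step drawn here, read from left to right, is a four-electron ring opening of a 1-azetine.

I have three things to find out. How high is the barrier? Where does the transition state lie? In how many stages does the path run?

Heights need a convention, and I fix it now. The level is B3LYP-D3(BJ)/def2-SVP in the gas phase and the energies are given in electronic energy, unless something else is named; a barrier is counted from the minimum at the reactant end of the path. Bonds get a number too. Bond orders are Wiberg bond orders in the IAO basis.

C4-C9 is the bond I watch, the link between the methylene carbon and the carbon that bears the bromophenyl group. At 25% of the stretch of the path in which the bonds change the electronic energy at B3LYP-D3(BJ)/def2-SVP in the gas phase is 22.0 kcal/mol above the minimum at the reactant end of the path, with C4-C9 at 1.96 Å (bond order 0.76).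

Now I go looking for the top of the path. The transition state comes at 40% of the stretch of the path in which the bonds change.

The height comes next. The calculation gives this saddle point a barrier of 25.8 kcal/mol in electronic energy above the minimum at the reactant end of the path at B3LYP-D3(BJ)/def2-SVP in the gas phase. Beside it stands a barrier of 29.9 kcal/mol in electronic energy above the minimum at the reactant end of the path at ωB97M-V/def2-TZVP//B3LYP-D3(BJ)/def2-SVP in the gas phase.

How far have the bond changes come at that saddle point? Judged by how far the bond changes have come, the transition state is central.

And where along the stretch does the breaking bond reach the middle of its change? C4-C9 reaches half of its change at 44% of the stretch of the path in which the bonds change.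

The count of stages is still open. The path runs in one stage.

I cross to the other side of the top now. The atoms to look at are the same pair, C4 and C9, joined in the ring as drawn on the left. At 99% of the stretch of the path in which the bonds change the electronic energy at B3LYP-D3(BJ)/def2-SVP in the gas phase is 3.9 kcal/mol above the minimum at the reactant end of the path, with C4-C9 at 2.54 Å (bond order 0.12).

The point at 99% of that stretch is not the path's end: its energy stands 17.4 kcal/mol above the minimum at the product end of the path. The calculation finds a -13.5 kcal/mol reaction energy in electronic energy between the minima at the two ends of the path at B3LYP-D3(BJ)/def2-SVP in the gas phase.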